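Up on the board goes the step: `O=[C:2]1[CH:3]=[C:5](C(F)(F)F)[C@@H:8]1C1CC1>>O=[C:2]=[CH:3]/[C:5](C(F)(F)F)=[CH:8]\C1CC1`. The forecaster reasoned that the opening of the small ring and the formation of a cumulated ketene would drive this reaction. As drawn, from left to right, this step is an electrocyclic ring opening of a cyclobutenone to a vinylketene.

Let us read the drawing slowly, as anyone at this board can. On the left we have a four-membered ring that holds a carbonyl group. C2 carries the oxygen, C3 and C5 share the ring double bond, C5 bears the trifluoromethyl group, and C8 bears the cyclopropyl group and ties back to C2. On the right that ring is gone. C2-C8 breaks, C2-C3 rises to a double bond, C5-C8 rises to a double bond, and C3-C5 drops to a single bond.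

The forecaster concluded that the step should be exothermic. The forecaster reasoned that the transition state should then resemble the reactant. It concluded that the position would be early.

Next we look at the two substituents. The forecaster reasoned that the trifluoromethyl group on C5 would stabilize negative charge developing toward the ketene terminus. The forecaster thought that the cyclopropyl group on C8 would stabilize partial positive or radical character there as the bond stretched. The forecaster inferred that the two groups would bring the barrier somewhat under that of a bare cyclobutenone. It reasoned its way from there to one figure for the barrier. The forecaster pictured C2-C8 at the transition state as stretched beyond a normal single bond and short of full separation.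

Now the calculation, and we begin with the geometry. The path starts from a C2-C8 distance of 1.57 Å at the reactant end of the path and reaches a C2-C8 distance of 2.10 Å at the transition state. The forecast of 2.10 Å for C2-C8 is exactly the calculated value and counts as a hit.

Bond orders are the next thing on the board. Charges are IAO charges and bond orders are Wiberg bond orders in the IAO basis, at B3LYP-D3(BJ)/def2-SVP. With that in hand, we ask how far each bond has come. The optimised structure has a C2-C8 bond order of 0.42 at the transition state, and C2-C8 stands at 56% of its change in bond order. The three bonds that change order carry a C2-C3 bond order of 1.31, a C5-C8 bond order of 1.29 and a C3-C5 bond order of 1.42. The blind forecast that the transition state would be early does not hold: the transition state is central. Over the whole route, the path has a single stage.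

Energies come next, and we take the two ends of the step before the climb. The level is PBE0-D3(BJ)/def2-SVP//B3LYP-D3(BJ)/def2-SVP in the gas phase and the energies are given in electronic energy, unless something else is named; a barrier is counted from the reactant at its lowest located minimum. Between the two sides of our drawing we have a reaction energy in electronic energy between the separate, relaxed molecules of the two sides at PBE0-D3(BJ)/def2-SVP//B3LYP-D3(BJ)/def2-SVP in the gas phase that comes to -3.8 kcal/mol.

What does a surrounding continuum do to the climb? Going from the gas phase to the SMD (solvation model based on density) continuum model of toluene at B3LYP-D3(BJ)/def2-SVP, in electronic energy, raises the barrier, counted from the reactant at its lowest located minimum, by 1.1 kcal/mol. We try one more medium on the board. Going from the gas phase to the SMD (solvation model based on density) continuum model of acetonitrile at B3LYP-D3(BJ)/def2-SVP, in electronic energy, raises the barrier, counted from the reactant at its lowest located minimum, by 1.7 kcal/mol.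

How high is the climb itself across the methods? The barrier in electronic energy above the reactant at its lowest located minimum in the gas phase, always with the saddle point and the minima on both sides as optimised at B3LYP-D3(BJ)/def2-SVP, comes to 28.7 kcal/mol at B3LYP-D3(BJ)/def2-SVP, 30.8 kcal/mol at M06-2X/def2-TZVP, 29.8 kcal/mol at PBE0-D3(BJ)/def2-TZVP, 31.8 kcal/mol at ωB97M-V/def2-TZVP and 31.4 kcal/mol at PBE0-D3(BJ)/def2-SVP. The blind forecast of 28.0 kcal/mol for the barrier in electronic energy above the reactant at its lowest located minimum at PBE0-D3(BJ)/def2-SVP//B3LYP-D3(BJ)/def2-SVP in the gas phase lies 3.4 kcal/mol under the calculated value.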